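How high is the barrier when a radical carbon on a ring meets an alkene tethered to the same molecule? The step is drawn as `c1cc(OC)cc2C(N(Cc12)c1scc(n1)C(N(c1[c:9]cnnc1N1CCNCC1)C[CH:7]=[CH2:2])=O)=O>>c1c(OC)cc2c(c1)CN(C2=O)c1scc(C(N2c3[c:9](cnnc3N3CCNCC3)[C@H:7]([CH2:2])C2)=O)n1`. In kind, the step is an attack of an aryl radical on an allyl group that makes a five-membered ring.

In the reactant, C9 is the ring carbon that carries the unpaired electron. Next to it stands the ring carbon bearing the amide nitrogen, and that nitrogen carries the allyl group, with C7 as its inner alkene carbon and C2 as its terminal methylene. The piperazine ring is bonded to the carbon on the other side of the amide-bearing carbon. The drawn structures show one new bond, C7-C9. C2-C7 becomes a single bond, and in the product the unpaired electron stands on C2.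

Two questions about geometry come before any energy. How close are C7 and C9 at the saddle point, and how long is C2-C7 there? The saddle point has a C7-C9 distance of 2.30 Å at the saddle and a C2-C7 distance of 1.34 Å in the transition state. Beside these stand a C2-C7 distance of 1.32 Å at the start of the path and a C2-C7 distance of 1.48 Å at the path's product end. For the new bond, the calculation gives C7-C9 of length 1.51 Å at the product end of the path.

What does this ring closure cost, and where does the step finish? In what follows, the zero is the minimum at the start of the path, in gas-phase free energy (low modes after Grimme, 1 atm and 298 K). The energies and coordinates stem from a neural network potential named OrbMol v2. The ring closure has a barrier of 3.0 kcal/mol. The step as a whole comes with a reaction energy that comes to -32.9 kcal/mol between the minima at either end. The path was traced from a single initial conformer. The potential approximates ωB97M-V in def2-TZVPD.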